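Which groups sit on or next to the reacting atoms of `N#CC[N:7]=[N+:4]=[N-:8].CC(=O)[C:2]#[CH:6]>>CC(=O)[c:2]1[n:7](CC#N)[n:4][n:8][cH:6]1`?

The step drawn here, read from left to right, is a 1,3-dipolar cycloaddition of an azide to an alkyne.

The azide is a chain of three nitrogens, N7, N4 and N8. N7 carries a methylene group, and that methylene carbon bears the cyano group. N4 has the formal positive charge, and N8, at the free end of the chain, has the formal negative charge. The alkyne holds the triple bond C2-C6. C2 carries an acetyl group, bonded through its carbonyl carbon, and C6 carries a hydrogen.

Which new bonds join the two molecules? Two bonds form, one at each end of the azide chain: N7-C2 forms, and N8-C6 forms.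

What do these bonds make? The product holds a five-membered ring of N7, N4, N8, C6 and C2, drawn with no formal charges.

What becomes of the old multiple bonds? C2-C6, triple in the alkyne, and N4-N7 and N4-N8, double in the azide, are all ring bonds of the product.

Where do the two substituents end up? They stand on neighbouring ring atoms, N7 and C2.

As its zero a barrier has the separated molecules; every barrier here is an electronic energy at B3LYP-D3(BJ)/def2-SVP; no structure was relaxed in a solvent model: each such model acts on the gas-phase geometries as they are.

The barrier of this step is 7.7 kcal/mol in the gas phase, 11.7 kcal/mol in a conductor-like polarizable continuum model of acetonitrile; the shift with the change of medium is +4.0 kcal/mol.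

Across the 486 steps counted in this class, eight of ten shifts lie from +1.0 kcal/mol to +3.1 kcal/mol, around a median of +2.0 kcal/mol; this step is one of the counted; it lies above that span.

With a further step of the class in view, the barrier in the conductor-like model of acetonitrile is estimated as the one in the gas phase plus 2.0 kcal/mol; the margin that goes with the estimate is 1.1 kcal/mol (so far does the span reach from its median); the margin is on the shift alone, not on how true the continuum model is; the margin of this class is larger than half of its median shift (1.1 kcal/mol against 2.0 kcal/mol): in eight of ten counted steps the barrier shifts the same way, by +1.0 kcal/mol at one end and +3.1 kcal/mol at the other.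

For the step at hand, 7.7 kcal/mol plus 2.0 kcal/mol gives 9.7 kcal/mol, while the conductor-like model of acetonitrile gives 11.7 kcal/mol; the gap, 2.0 kcal/mol, lies outside the margin; the barrier in the gas phase, left as it is, lies 4.0 kcal/mol from the value computed in the conductor-like model of acetonitrile.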